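`C[Se@:5]([CH2:4][C:3](C1OCCO1)=[CH2:8])=[O:7]`

A: The bonds change in a ring of five atoms at the saddle point, C4, C3, C8, O7 and Se5, and the step as drawn is `C[Se@:5]([CH2:4][C:3](C1OCCO1)=[CH2:8])=[O:7]>>C[Se:5][O:7][CH2:8][C:3](C1OCCO1)=[CH2:4]`.

B: What class of step is that?

A: The step drawn here, read from left to right, is a [2,3]-sigmatropic rearrangement of an allylic sulfoxide or selenoxide (the Mislow-Evans type).

B: Then walk me round the drawn structures. What is attached where, and what has to change?

A: In the reactant, Se5 bears a methyl group, the oxygen O7 and the methylene carbon C4. C4 is bonded to C3, and C3 carries a five-membered ring with two oxygens as well as the methylene end C8, to which it is double-bonded. C8-O7 forms and C4-Se5 breaks. Se5-O7 drops to a single bond, C3-C4 rises to a double bond and C8-C3 drops to a single bond.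

B: Where do the geometries come from?

A: The saddle point and the minima on both sides were optimised at B3LYP-D3(BJ)/def2-SVP. Every other level here is a single point on those geometries.

B: That leaves the open questions. How high is the barrier at the level of the geometries? What do the other two levels give for this saddle point? How far does each lie from the first value?

A: One convention applies throughout: energies are given in electronic energy at B3LYP-D3(BJ)/def2-SVP in the gas phase and a barrier is counted from the reactant at its lowest located minimum, unless something else is named. On that footing, the calculation finds a 13.3 kcal/mol barrier at B3LYP-D3(BJ)/def2-SVP in the gas phase, in electronic energy, above the reactant at its lowest located minimum.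

B: And with another basis set on those geometries?

A: That single point yields a 13.0 kcal/mol barrier at B3LYP-D3(BJ)/6-31G(d)//B3LYP-D3(BJ)/def2-SVP in the gas phase, in electronic energy, above the reactant at its lowest located minimum.

B: Now another functional, with the basis set of the optimisation.

A: For that single point, the saddle point carries a 15.9 kcal/mol barrier at PBE0-D3(BJ)/def2-SVP//B3LYP-D3(BJ)/def2-SVP in the gas phase, in electronic energy, above the reactant at its lowest located minimum.

B: What separates the two ends of the step, taking the levels in the same sequence?

A: Going from the reactant to the product, the optimisation's own level has a reaction energy of -14.7 kcal/mol at B3LYP-D3(BJ)/def2-SVP in the gas phase, in electronic energy, between the reactant and the product, each at its lowest located minimum. The single point with the other basis set brings a reaction energy of -14.3 kcal/mol at B3LYP-D3(BJ)/6-31G(d)//B3LYP-D3(BJ)/def2-SVP in the gas phase, in electronic energy, between the reactant and the product, each at its lowest located minimum. The single point with the other functional brings a reaction energy of -14.0 kcal/mol at PBE0-D3(BJ)/def2-SVP//B3LYP-D3(BJ)/def2-SVP in the gas phase, in electronic energy, between the reactant and the product, each at its lowest located minimum.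

B: Back to the barrier. What separates the basis-set single point from the optimisation's own level?

A: From B3LYP-D3(BJ)/def2-SVP to B3LYP-D3(BJ)/6-31G(d)//B3LYP-D3(BJ)/def2-SVP the barrier, counted from the reactant at its lowest located minimum, moves by 0.3 kcal/mol: the two values count as about the same; both barriers are in electronic energy in the gas phase.

B: And the single point with the other functional?

A: From B3LYP-D3(BJ)/def2-SVP to PBE0-D3(BJ)/def2-SVP//B3LYP-D3(BJ)/def2-SVP the barrier, counted from the reactant at its lowest located minimum, rises by 2.6 kcal/mol; both barriers are in electronic energy in the gas phase.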